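Which bonds have to be made and broken, and between which atoms? The labels on the drawn reaction name them: `C[C:4](=O)[C@@:7]1(C)[CH:1]=[CH:3][C:5](c2ccccc2F)=[CH:2]1>>C[C:4](=O)[C@@H:1]1[C:7](C)=[CH:2][C:5](c2ccccc2F)=[CH:3]1`.

As drawn, from left to right, this step is a [1,5]-sigmatropic shift of an acyl group around a cyclopentadiene ring.

What is the reactant? It is `C[C:4](=O)[C@@:7]1(C)[CH:1]=[CH:3][C:5](c2ccccc2F)=[CH:2]1`, a five-membered carbon ring made up of C7, C1, C3, C5 and C2. C1-C3 and C5-C2 are its two double bonds, and C3-C5 is the single bond between them. C7 is the one ring atom outside these double bonds. C1, C3 and C2 each carry one hydrogen.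

What sits at the reacting atoms? C7 carries a methyl group and an acetyl group, and it is bonded to the acetyl group through C4, the carbonyl carbon. C4 bears a doubly bonded oxygen and a methyl group of its own. C5 carries a phenyl ring with a fluorine on the carbon next to the point of attachment. C1 and C2 are the two ring neighbours of C7.

Which bonds are made and broken? C4-C7 breaks, and C4-C1 forms as a new bond. C1 is a ring neighbour of C7, so the acetyl group stands on the adjacent ring atom in the product.

What happens to the double bonds of the ring? In the same step, C1-C3 drops to a single bond and C5-C2 drops to a single bond, while C7-C2 rises to a double bond and C3-C5 rises to a double bond.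

What is new in the product? In `C[C:4](=O)[C@H:1]1[CH:3]=[C:5](c2ccccc2F)[CH:2]=[C:7]1C`, C1 is the ring atom outside the double bonds and carries the acetyl group and its hydrogen, while C7 carries the methyl group alone.

In this class one molecule passes through the saddle point; level, geometries and harmonic frequencies: B3LYP-D3(BJ)/def2-SVP, gas phase; both barriers count from the reactant at its lowest located minimum.

Vibrations keep half a quantum each even at absolute zero: the zero-point energy; its change on the way to the saddle point goes into the barrier.

The barrier goes from 19.1 kcal/mol in electronic energy to 18.1 kcal/mol with zero-point energy: by -1.0 kcal/mol.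

Four in five of 145 counted reactions of the class show a correction from -1.5 kcal/mol to -0.8 kcal/mol, median -1.0 kcal/mol.

A margin of 0.5 kcal/mol around the electronic barrier less 1.0 kcal/mol took in at least four in five of these reactions: keep it for a further reaction.

For this reaction the median correction gives 18.1 kcal/mol, the computed barrier 18.1 kcal/mol: a gap of 0.0 kcal/mol, inside the margin.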